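Let us stay for a moment at the reactant end of the path, where every bond is as drawn, and put the whole step on the board: `Fc1c(F)c(F)c(C[S@H+:1][SiH2-:2])c(F)c1F>>Fc1c(F)c(F)c(C[S:1][SiH3:2])c(F)c1F`.

The step drawn here, read from left to right, is a shift of a hydrogen from sulfur to silicon in the Lewis adduct of a silylene with a single thiol molecule, the second half of the insertion into the S-H bond, computed in the gas phase.

Read the left side with us. A benzene ring bears five fluorine atoms and one methylene group, and that methylene carbon is joined to S1. S1 has three neighbours, the methylene carbon, Si2 and H1, and it carries a formal positive charge. Si2 has three neighbours too, S1 and two hydrogens of its own, and it carries a formal negative charge. Now the right side. S1 has two neighbours, the methylene carbon and Si2, and neither S1 nor Si2 carries a formal charge. Si2 now holds three hydrogens, and H1 is one of them. The ring and its five fluorine atoms are drawn alike on both sides. So the drawing asks for two changes: Si2-H1 forms and S1-H1 breaks. H1 is the one atom that changes its neighbour.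

We want to follow H1 along the path, and for that we need our terms on the board. The level is B3LYP-D3(BJ)/def2-SVP in the gas phase, the energies are given in electronic energy and a barrier is counted from the minimum at the reactant end of the path, unless something else is named. By bond order is meant the Wiberg bond order in the IAO basis.

Our eye goes to H1, S1 and Si2. What do the distances from H1 to these two atoms look like near the start of the stretch in which the bonds change? The point at 12% of the stretch of the path in which the bonds change has an electronic energy at B3LYP-D3(BJ)/def2-SVP in the gas phase of 9.6 kcal/mol above the minimum at the reactant end of the path, with 2.17 Å for Si2-H1 (bond order 0.09), 1.38 Å for S1-H1 (0.88).

Along the path the bonds change in one stage. We keep our eye on H1. Where along the path does the transition state lie? The transition state is reached at 58% of the stretch of the path in which the bonds change.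

And how high does it stand? In the calculation, the climb comes out as a 13.8 kcal/mol barrier in electronic energy above the minimum at the reactant end of the path at B3LYP-D3(BJ)/def2-SVP in the gas phase. Beside it stands a 17.4 kcal/mol barrier in electronic energy above the minimum at the reactant end of the path at ωB97M-V/def2-TZVP//B3LYP-D3(BJ)/def2-SVP in the gas phase.

How do we place this transition state on the way from the reactant end to the product end? Early or late is judged here by the bond orders: on average the two forming and breaking bonds have come 55% of their way at the transition state (early under 40%, late over 60%), which makes it central; the place on the way, in per cent of the stretch, is a second measure.

We return to H1, S1 and Si2. What separates H1 from each of these two atoms on the other side of the saddle point? The point at 71% of the stretch of the path in which the bonds change has an electronic energy at B3LYP-D3(BJ)/def2-SVP in the gas phase of 13.0 kcal/mol above the minimum at the reactant end of the path, with 1.59 Å for Si2-H1 (bond order 0.66), 1.74 Å for S1-H1 (0.31). From the point at 71% of that stretch the energy has 59.6 kcal/mol yet to fall to the minimum at the product end of the path. For the step as a whole, the calculation gives a -46.6 kcal/mol reaction energy in electronic energy between the minima at the two ends of the path at B3LYP-D3(BJ)/def2-SVP in the gas phase.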